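`CC[N+:6](=[CH2:9])[O-:2].C/[CH:3]=[CH:7]/CO>>CC[N:6]1[CH2:9][C@H:3](C)[C@@H:7](CO)[O:2]1`

`CC[N+:6](=[CH2:9])[O-:2].C/[CH:3]=[CH:7]/C>>CC[N:6]1[CH2:9][C@@H:3](C)[C@H:7](C)[O:2]1`

Taken from left to right as drawn, each of the two reactions is a 1,3-dipolar cycloaddition of a nitrone to an alkene.

Both the hydroxymethyl member and the methyl member start from the same nitrone: N6 carries an ethyl group, a double bond to the methylene carbon C9 and a single bond to O2, with a plus charge on N6 and a minus charge on O2. The other molecule on the left-hand side of each reaction is an alkene with the double bond C3-C7, and C3 carries a methyl group in both members. On the right-hand side of each reaction stands one molecule, a five-membered ring made of N6, C9, C3, C7 and O2. Two bonds are new there: C9-C3 and O2-C7. C9-N6 drops to a single bond, C3-C7 drops to a single bond, and the two formal charges are gone. The one group that is changed sits on C7: the hydroxymethyl member has a hydroxymethyl group there, the methyl member a methyl group. That puts the group directly on an atom whose bonds change, on the alkene carbon on the left-hand side and on the ring carbon bonded to O2 on the right-hand side.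

Reactants and products keep the structures optimised at B3LYP-D3(BJ)/def2-SVP, at whichever level their energy is computed; right-hand side less left-hand side, taken between the separate, relaxed molecules of the two sides: that is either member's reaction energy; lower means more negative or less positive, and a lower member is named only where the two differ by more than 1.0 kcal/mol; neither the kind of energy nor the medium changes: each number is an electronic reaction energy in the gas phase.

At B3LYP/def2-SVP the reaction energy of the hydroxymethyl member is -29.8 kcal/mol and that of the methyl member -25.3 kcal/mol: a difference of 4.5 kcal/mol, and the hydroxymethyl member lies lower.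

The reaction energies at B3LYP-D3(BJ)/def2-SVP are -36.8 kcal/mol (the hydroxymethyl member) and -31.3 kcal/mol (the methyl member): the hydroxymethyl member is lower in reaction energy by 5.5 kcal/mol.

Run the methyl member's reaction forwards and the hydroxymethyl member's backwards, on paper: the energy of that exchange is the methyl member's reaction energy less the hydroxymethyl member's.

Between B3LYP/def2-SVP and B3LYP-D3(BJ)/def2-SVP the shifts in reaction energy are -7.0 kcal/mol for the hydroxymethyl member, -6.0 kcal/mol for the methyl member; that takes the difference from +4.5 kcal/mol to +5.5 kcal/mol: a change of 1.0 kcal/mol.

From 654 reactions of this class 542 pairs were formed and counted: the median shift of a reaction energy is 7.2 kcal/mol in size, the median change of a difference 0.6 kcal/mol; eight in ten differences change by 1.2 kcal/mol or less; ranking is possible at B3LYP/def2-SVP for 382 pairs: at B3LYP-D3(BJ)/def2-SVP the ranking comes out the same in 344, opposite in 2, too close to call in 36; this pair is one of the pairs counted for the class.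

For one more pair from the class, no correction is applied: the difference at B3LYP/def2-SVP is taken over at B3LYP-D3(BJ)/def2-SVP, and eight times out of ten that misses by 1.2 kcal/mol or less; in 344 of the 382 ranked pairs the lower member stays the same; for a single reaction energy the median shift is 7.2 kcal/mol: at least twice a difference's 0.6 kcal/mol; the counts compare one setting with the other and give no verdict on either level.

In this pair the difference changes by 1.0 kcal/mol, within the rule's 1.2 kcal/mol; the hydroxymethyl member stays the lower member, at B3LYP/def2-SVP and at B3LYP-D3(BJ)/def2-SVP.

How often such an estimate holds was counted on some computed cases of the class; for further cases it may hold less often.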